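Two molecules are drawn, the diene `C/[CH:2]=[CH:7]/[CH:3]=[CH:1]/CO` and the alkyne `C[C:5]#[C:6]C#N`. At the ends of the diene, C2 carries a methyl group and C1 a hydroxymethyl group, while C7 and C3 are the inner carbons. On the alkyne, C5 carries a methyl group and C6 carries a cyano group.

Which bonds can form? The alkyne can add either way round. Path 1 is drawn as `C/[CH:2]=[CH:7]/[CH:3]=[CH:1]/CO.C[C:5]#[C:6]C#N>>C[C@H:2]1[CH:7]=[CH:3][C@@H:1](CO)[C:6](C#N)=[C:5]1C`, in which C2-C5 and C1-C6 form. Path 2 is drawn as `C/[CH:2]=[CH:7]/[CH:3]=[CH:1]/CO.C[C:5]#[C:6]C#N>>C[C@H:2]1[CH:7]=[CH:3][C@@H:1](CO)[C:5](C)=[C:6]1C#N`, in which C2-C6 and C1-C5 form. Each product has a ring of six carbons. In both, C7-C3 rises to a double bond, while C2-C7 and C3-C1 drop to single bonds and C5-C6 drops from a triple to a double bond. The paths differ in where the groups of the alkyne end up relative to those of the diene.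

What would one expect from the structures alone? The forecaster reasoned that the two ends of the diene were nearly balanced, so any orbital bias would be weak and would lean slightly toward path 2. The forecaster argued that the bond to C5 would be the more advanced one, and that the group on the diene end bonding there would pay the larger price. That end would carry the hydroxymethyl group on path 2 and the methyl group on path 1. The forecaster also pictured the hydroxyl hydrogen on path 1 reaching toward the nitrile nitrogen, in a stabilizing contact expected for that path alone. The forecaster expected that path 1 would win, and it judged that the margin would be small.

The setting, unless another is named: electronic energy, ωB97M-V/def2-TZVP//B3LYP-D3(BJ)/def2-SVP, the gas phase, with a barrier measured from the separated molecules. On the two barriers, the blind forecast that path 1 would have the lower barrier holds: the barrier in electronic energy above the separated molecules at ωB97M-V/def2-TZVP//B3LYP-D3(BJ)/def2-SVP in the gas phase on path 1, 21.5 kcal/mol, is lower than that on path 2, 23.1 kcal/mol. The blind forecast of 1.3 kcal/mol for the gap by which path 1 would lie below the other, both barriers taken in electronic energy above the separated molecules at ωB97M-V/def2-TZVP//B3LYP-D3(BJ)/def2-SVP in the gas phase, came out 0.3 kcal/mol too small, which counts as a hit.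

What does this mean for the two paths? The barrier in electronic energy above the separated molecules at ωB97M-V/def2-TZVP//B3LYP-D3(BJ)/def2-SVP in the gas phase of path 2 lies 1.6 kcal/mol above that of path 1, and path 1 is favoured over path 2, of the paths computed.

How far have the new bonds come at each saddle point? By bond order is meant the Wiberg bond order in the IAO basis, at B3LYP-D3(BJ)/def2-SVP. The transition state is early in both paths. C2-C5 has covered 34% of the way to its product bond order at the transition state of path 1, while C1-C6 has covered 22% of the way to its product bond order. C2-C6 has covered 22% of the way to its product bond order at the transition state of path 2, while C1-C5 has covered 38% of the way to its product bond order. Put as a plain statement about the second pair, at the transition state of path 2, C2-C6 is less advanced than C1-C5.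

How do the two transition states compare as wholes? The mean share of their change in bond order that the two forming bonds have made at the transition state of path 1, 28%, and that at the transition state of path 2, 30%, are about the same. On the balance between the two forming bonds, the synchronicity at the transition state of path 2, 0.73, is smaller than that at the transition state of path 1, 0.80.

What about the products of the two paths? The reaction energy in electronic energy between the separate, relaxed molecules of the two sides at ωB97M-V/def2-TZVP//B3LYP-D3(BJ)/def2-SVP in the gas phase on path 1, -61.7 kcal/mol, is higher than that on path 2, -62.9 kcal/mol.

The final comparison concerns the two barriers at the level used for the geometries, where the barrier in electronic energy above the separated molecules at B3LYP-D3(BJ)/def2-SVP in the gas phase on path 1, 15.2 kcal/mol, and that on path 2, 16.1 kcal/mol, are about the same.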